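The bonds to be made and broken are read from the drawn reaction, `[CH:8]#[N+:9][CH2-:4].C/[CH:5]=[CH:2]/[N+](=O)[O-]>>C[C@H:5]1[CH:8]=[N:9][CH2:4][C@@H:2]1[N+](=O)[O-]`. The step drawn here, read from left to right, is a 1,3-dipolar cycloaddition of a nitrile ylide to an alkene. Two bonds are new on the product side, C8-C5 and C4-C2, and no bond is lost outright. On the left stands the nitrile ylide, a chain of three heavy atoms: C8 carries one hydrogen and a triple bond to N9, N9 carries the formal positive charge, and the methylene carbon C4 carries the formal negative charge. Its partner is a nitroalkene in which C5 bears a methyl group and C2 bears the nitro group, the two groups drawn trans across the double bond. On the right stands one molecule with a five-membered ring made up of C5, C8, N9, C4 and C2. In that ring C5-C2 drops to a single bond, and the carbon-nitrogen triple bond of the ylide has become a double bond. The formal charges on N9 and C4 are gone. C5 and C2 are stereocentres of the product, each drawn with a defined configuration.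

A reaction energy here is the product side's energy less the reactant side's, taken between the separate, relaxed molecules of the two sides; in this class two molecules become one; the level is B3LYP-D3(BJ)/def2-SVP in the gas phase, for geometries and harmonic frequencies too; each species counts as an ideal gas at 1 atm, 298.15 K. For this step the calculation gives a reaction energy of -69.3 kcal/mol in electronic energy and of -50.7 kcal/mol in free energy: its correction is +18.6 kcal/mol. By itself the entropy term is +13.7 kcal/mol: of two molecules' translation and rotation only one molecule's is left in the product; beside the entropy term stands +4.9 kcal/mol of zero-point energy and thermal enthalpy. Across all classes, over 22,021 computed steps in which two molecules become one (none larger than 28 non-hydrogen atoms), the median of the corrections is +18.1 kcal/mol and four in five fall between +16.1 kcal/mol and +19.7 kcal/mol; without a class to go by, the estimate is the electronic reaction energy plus 18.1 kcal/mol, give or take 2.0 kcal/mol. The margin is too narrow for some kinds of joining, though, whose correction is only about 15 kcal/mol. Counting this class alone, 262 steps give a median correction of +19.4 kcal/mol, four in five between +18.3 kcal/mol and +20.3 kcal/mol; the step told here stands inside that range. With the class known, add 19.4 kcal/mol to a further step's electronic reaction energy to get the one in free energy, with a margin of 1.1 kcal/mol (how far that range reaches from its median); the margins told here describe the correction's spread, not the reaction energy's accuracy. This step by the coarser rule: -51.2 kcal/mol, against -50.7 kcal/mol from the calculation, a gap of 0.5 kcal/mol, inside that rule's margin of 2.0 kcal/mol. The class's rule, worked likewise: -69.3 kcal/mol plus 19.4 kcal/mol gives -49.9 kcal/mol, 0.8 kcal/mol from the computed -50.7 kcal/mol, inside the class's margin of 1.1 kcal/mol; here the coarser rule comes nearer.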